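The amino member `C[C:3](N)([CH:2]=O)[CH2:7][OH:4]` and the methyl member `C[C:3](C)([CH:2]=O)[CH2:7][OH:4]` differ in one group, and that group stands on C3. Besides the varied group, C3 carries a methyl group, the formyl carbon C2 and the methylene carbon C7, and C7 bears the hydroxyl oxygen O4. The amino member reacts as `C[C:3](N)([CH:2]=O)[CH2:7][OH:4]>>C[C:3](N)=[CH2:7].O=[CH:2][OH:4]`, the methyl member as `C[C:3](C)([CH:2]=O)[CH2:7][OH:4]>>C[C:3](C)=[CH2:7].O=[CH:2][OH:4]`. O4 moves from C7 to C2: C2-O4 forms, C3-C2 breaks, C7-O4 breaks, and C3-C7 rises to a double bond. The reacting atoms C2, C3, C7 and O4 form a ring of four atoms at the transition state. The change therefore sits directly on a reacting atom.

The forecaster pictured positive character building at C7 as O4 departed with the electrons of C7-O4. It reasoned that the electrons of C3-C2 would collapse into the new C3-C7 double bond and relieve that character. The forecaster judged C3 to be the pivot where electron richness was needed. It reasoned that a methyl group on C3 would offer only weak donation. It expected the nitrogen lone pair of the amino member to delocalize into the developing C3-C7 double bond and to weaken C3-C2. The forecaster concluded that the amino member would have the lower barrier, and that a definite gap would separate the two.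

What follows is electronic energy at ωB97M-V/def2-TZVP on geometries from B3LYP-D3(BJ)/def2-SVP in the gas phase wherever nothing else is named, with each barrier counted from the minimum at the reactant end of the path. The blind forecast that the amino member would have the lower barrier does not hold: the barrier in electronic energy above the minimum at the reactant end of the path at ωB97M-V/def2-TZVP//B3LYP-D3(BJ)/def2-SVP in the gas phase for the amino member, 63.4 kcal/mol, is higher than that for the methyl member, 62.2 kcal/mol. As to the size of the gap, the blind forecast of 7.0 kcal/mol for the gap by which the amino member would lie below the other, both barriers taken in electronic energy above the minimum at the reactant end of the path at ωB97M-V/def2-TZVP//B3LYP-D3(BJ)/def2-SVP in the gas phase, came out 8.2 kcal/mol too large. Set side by side, the barrier in electronic energy above the minimum at the reactant end of the path at ωB97M-V/def2-TZVP//B3LYP-D3(BJ)/def2-SVP in the gas phase of the amino member lies 1.2 kcal/mol above that of the methyl member.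

By bond order is meant the Wiberg bond order in the IAO basis, by charge the IAO charge, at B3LYP-D3(BJ)/def2-SVP. The varied group stands on C3, and the bond to ask about is C3-C2, which joins that atom to the formyl carbon. At the transition state of the amino member, C2-O4 is further along than C3-C2, and at the transition state of the amino member, C3-C2 is less advanced than C7-O4. For the other member, C7-O4 is further along than C3-C2 at the transition state of the methyl member. The two bonds at O4 come next: at the transition state of the amino member, C7-O4 and C2-O4 are about equally far along, and C7-O4 and C2-O4 are about equally far along at the transition state of the methyl member. The two members are about the same in the mean share of their change in bond order that the three forming and breaking bonds have made, the charge on C2, the charge on C7, the charge on O4 and the synchronicity, all at the transition state. Along the path, the transition state is central in both members.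

Next comes C3 itself, the atom that bears the varied group. The charge on C3 at the transition state of the methyl member, -0.06 e, is more negative than that at the transition state of the amino member, 0.04 e.

The step ends in `C=C(C)N` or `C=C(C)C`, each beside `O=CO`, and the reaction energy in electronic energy between the minima at the two ends of the path at ωB97M-V/def2-TZVP//B3LYP-D3(BJ)/def2-SVP in the gas phase for the methyl member, -1.7 kcal/mol, is higher than that for the amino member, -3.0 kcal/mol.

A second pair of energies comes from the method used for the geometries. The amino member has a 61.3 kcal/mol barrier in electronic energy above the minimum at the reactant end of the path at B3LYP-D3(BJ)/def2-SVP in the gas phase for the amino member. The methyl member has a 58.9 kcal/mol barrier in electronic energy above the minimum at the reactant end of the path at B3LYP-D3(BJ)/def2-SVP in the gas phase for the methyl member.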